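Take the drawing and you can ask at once which groups sit on the reacting atoms of `COC(=O)[c:5]1nc[cH:3][n:8][n:1]1.c1ccc([C:6]#[CH:7])nc1>>COC(=O)[c:5]1nc[cH:3][cH:7][c:6]1-c1ccccn1.[N:8]#[N:1]`. As drawn, from left to right, this step is a Diels-Alder reaction of a triazine or pyridazine with an alkyne in which dinitrogen leaves in the same kinetic step. From the saddle point the path followed at this level leads down to the aromatic ring and dinitrogen and passes the bicyclic adduct's geometry without stopping at a minimum.

What are the two molecules? One, `COC(=O)[c:5]1nc[cH:3][n:8][n:1]1`, is a six-membered ring with three nitrogens, the triazine, and you find a methyl ester group on C5. C5 has N1 as one ring neighbour and an unlabelled ring nitrogen as the other. N1 is bonded to N8, and N8 to C3, which bears a hydrogen. Between C3 and the unlabelled nitrogen stands an unlabelled ring carbon with its hydrogen. The partner, `[CH:7]#[C:6]c1ccccn1`, is an alkyne with a hydrogen on C7 and a pyridine ring on C6, attached through the carbon next to the pyridine nitrogen.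

Which atoms meet? The two alkyne carbons bridge C5 and C3, which stand opposite each other in the triazine: C5-C6 forms and C3-C7 forms. You can see that the carbon with the ester meets the carbon with the pyridine ring. Which bonds are lost? C5-N1 breaks and N8-C3 breaks, and N1 and N8 leave as dinitrogen, `N#N`. What is new in `COC(=O)[c:5]1nc[cH:3][cH:7][c:6]1-c1ccccn1`? It has a new pyridine ring in which C5, C6, C7 and C3 stand in a row, with the ester on C5 beside the pyridine ring on C6, and a hydrogen on each of C7 and C3.

Barriers from the separated molecules, in electronic energy, in the gas phase, on geometries optimised at B3LYP-D3(BJ)/def2-SVP. From B3LYP/def2-SVP to B3LYP-D3(BJ)/def2-SVP this step's barrier goes from 26.5 kcal/mol to 14.1 kcal/mol: by -12.4 kcal/mol. In its class 296 steps are computed alike, median move -10.0 kcal/mol; eight of ten of those steps lie between -11.9 kcal/mol and -8.5 kcal/mol: this step lies under the lower end of that span. For a next step of this class computed alike, add the class's median to its barrier at B3LYP/def2-SVP and allow 1.9 kcal/mol either way for the barrier at B3LYP-D3(BJ)/def2-SVP: for eight of ten or more of the counted steps the allowance was enough. The bare distance between this step's two barriers is 12.4 kcal/mol; the median puts the sum at 16.5 kcal/mol, a distance of 2.4 kcal/mol: outside the allowance. The 296 steps counted include this step.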